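The forecaster thought of the charges first when it looked at `C(/C1CC[C@@H]([C@](C)(OC)C[OH:8])CC=1)=N\O.O=[C:5](C)[n+:1]1ccc(cc1)N(C)C.[O-:9]C(=O)C>>C1CC(=CC[C@@H]1[C@@](OC)(C)C[O:8][C:5](=O)C)/C=N/O.CC(=O)[OH:9].c1c(cc[n:1]c1)N(C)C`. The forecaster was given the drawings, the changing bonds, the method and the questions, and no number. The step is an acyl transfer from an acyl pyridinium ion to an alcohol, with a carboxylate taking the proton. C5 is the acetyl carbon on N1 of the pyridinium ring, and O8 is the oxygen of the hydroxyl group of the substrate. O9 belongs to the acetate. O8-C5 and H8-O9 form, while C5-N1 and O8-H8 break. In the products C5 sits on O8 in an ester group, the former H8 sits on O9, and the pyridine ring stands neutral.

In the gas phase the forecaster expected a tight, strongly bound ion pair, with the acetate pressed against the positively charged ring. The charges should be close together and the pieces preorganised, so no separation cost should enter the barrier. The forecaster argued that acetate was a much weaker base than an alkoxide. It reasoned that O8 could not become a free alkoxide early, and that proton transfer would have to be coupled to attack at C5. The cost should lie mainly in three things: pulling the charge of the acetate away from the cation, bending the carbonyl out of plane and stretching the hydroxyl bond. The forecaster judged that these costs would set the barrier.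

For the transition state, the forecaster expected C5-N1 to be clearly stretched from its normal length. It reasoned that the pyridine would leave readily once O8 had bonded. The proton should lie between the two oxygens, slightly nearer O8. The forecaster reasoned that the alcohol and acetic acid differed in acidity, and that O8 would need to keep some of its bond to H8 while it bound C5.

Behind both geometries and energies stands OrbMol v2, which is a neural network potential. The potential was trained to match ωB97M-V with def2-TZVPD. A small network taught on like steps at the potential's target DFT level adjusted the electronic energies and left the geometries unchanged. Numbers mean gas-phase electronic energy, counted from the minimum at the start of the path; at the start of the path the molecules form a single complex.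

How high is the step? The calculation finds a 5.9 kcal/mol barrier. The blind forecast of 12.0 kcal/mol for the barrier proved 6.1 kcal/mol too high. Across the whole step there is an energy of reaction of -18.3 kcal/mol between the two end minima, the products lying together as one complex. A single arrangement and conformer of the partners was followed, and a lower one is not ruled out.

Now the bonds themselves. Bond orders are of Wiberg's kind, computed with GFN2-xTB. The bond to the pyridine nitrogen comes next: the reactant has C5-N1 measuring 1.47 Å at the reactant end of the path, and the saddle point has C5-N1 measuring 1.53 Å at the saddle. As for the leaving nitrogen, the guess of 1.80 Å for C5-N1 proved 0.27 Å too long. The same structure carries a C5-N1 bond order of 0.82.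

The new bond to the acetyl carbon appears with O8-C5 measuring 1.92 Å at the saddle and an O8-C5 bond order of 0.36. The ester in the product has O8-C5 measuring 1.36 Å at the product end. The acetate oxygen shows H8-O9 of length 1.22 Å in the transition structure and an H8-O9 bond order of 0.41. The acid in the product has H8-O9 at 0.98 Å at the path's product end.

One bond remains, the hydroxyl bond that gives up its proton. At the transition state it has an O8-H8 bond order of 0.42 at the saddle. The reactant shows O8-H8 of length 1.00 Å at the reactant end of the path, and the optimised saddle point has O8-H8 of length 1.20 Å in the transition state. For this proton, the forecast of 1.20 Å for O8-H8 came out right to the printed digit. The electronic energies include no zero-point energy, and a hydrogen moves in this step. Not drawn is a hydrogen bond at the end, from the former H8 to a bridging oxygen. At the end of this path the pyridine has left the carbon; a shallow tetrahedral adduct on the way is not ruled out at the reference level.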